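A: The bonds to settle in `C/[N:6]=[CH:7]/[CH:4]=[C:5](/c1cccc([N+](=O)[O-])c1)[CH3:2]>>C[NH:6]/[CH:7]=[CH:4]\[C:5](c1cccc([N+](=O)[O-])c1)=[CH2:2]` are H2-C2, which breaks, and H2-N6, which forms.

B: What else differs between the two ends as drawn?

A: C2-C5 rises to a double bond and C4-C7 rises to a double bond. C5-C4 drops to a single bond and C7-N6 drops to a single bond. The methyl carbon C2 ends as a methylene end, and N6 ends up carrying the former H2.

B: And the group that varies?

A: It stands on C5, and in this member it is 3-nitrophenyl, a benzene ring with a nitro group. The other member is `C/[N:6]=[CH:7]/[CH:4]=[C:5](/C1CCCC1)[CH3:2]>>C[NH:6]/[CH:7]=[CH:4]\[C:5](C1CCCC1)=[CH2:2]`, where C5 carries cyclopentyl, a saturated ring of five carbons, and all else is unchanged.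

B: Does C5 gain or lose a bond in the drawing?

A: It keeps its substituents and is part of neither H2-C2 nor H2-N6. C5 is joined directly to C2, the carbon that gives up H2. N6 lies three bonds from C5, through C4 and C7.

B: So the group sits next to one reacting atom. How high is the barrier with each group? Does swapping the group change how H2 is shared between C2 and N6? Where does each step end?

A: For the energies, unless something else is named, an energy here is an electronic energy at ωB97M-V/def2-TZVP on geometries from B3LYP-D3(BJ)/def2-SVP in the gas phase and a barrier is counted from the reactant at its lowest located minimum. In the calculation, going from the 3-nitrophenyl member to the cyclopentyl member raises the barrier in electronic energy above the reactant at its lowest located minimum at ωB97M-V/def2-TZVP//B3LYP-D3(BJ)/def2-SVP in the gas phase by 2.0 kcal/mol, from 27.4 kcal/mol to 29.4 kcal/mol.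

B: Now the two transition states, beginning with the bond next to the group.

A: For that, charges are IAO charges and bond orders are Wiberg bond orders in the IAO basis, at B3LYP-D3(BJ)/def2-SVP.

B: How far has H2-C2 come, set against H2-N6?

A: Take the 3-nitrophenyl member: at the transition state of the 3-nitrophenyl member, H2-C2 and H2-N6 are about equally far along. Turning to the cyclopentyl member, at the transition state of the cyclopentyl member, H2-C2 and H2-N6 are about equally far along.

B: And where does the saddle point lie along the path?

A: On that question, the transition state is central in both members.

B: What about the two distances to H2, and the charges on H2, C2 and N6?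

A: Here the two members are about the same in the H2-N6 distance, the H2-C2 distance, the charge on H2, the charge on C2 and the charge on N6, all at the transition state.

B: Where does each step end?

A: At the end of the step, the reaction energy in electronic energy between the reactant and the product, each at its lowest located minimum at ωB97M-V/def2-TZVP//B3LYP-D3(BJ)/def2-SVP in the gas phase for the cyclopentyl member, 4.7 kcal/mol, is higher than that for the 3-nitrophenyl member, 1.7 kcal/mol.

B: And the barriers on the method that supplied the geometries?

A: On that method, the barrier in electronic energy above the reactant at its lowest located minimum at B3LYP-D3(BJ)/def2-SVP in the gas phase for the cyclopentyl member, 25.6 kcal/mol, is higher than that for the 3-nitrophenyl member, 24.2 kcal/mol.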